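Look at the two molecules as drawn, `C=CC[N:7]=[N+:4]=[N-:6]` and `COC(=O)O[CH:2]=[C:1](C)C`. What sits on the reacting atoms? In the azide the three nitrogens form a chain: N7 carries the allyl chain, N4 stands in the middle, and N6 is the terminal nitrogen with no group on it. In the alkene, C1 and C2 are joined by a double bond. C1 carries two methyl groups, and C2 carries one hydrogen and the oxygen of the methyl carbonate group.

How can these two meet? Each end of the azide has to find one end of the double bond, and you can pair them in two ways. Here is the first pairing, the methyl-bearing carbon at terminal nitrogen path: `C=CC[N:7]=[N+:4]=[N-:6].COC(=O)O[CH:2]=[C:1](C)C>>C=CC[N:7]1[N:4]=[N:6][C:1](C)(C)[C@H:2]1OC(=O)OC`. In it N7-C2 forms and N6-C1 forms. Here is the second, the methyl-bearing carbon at substituted nitrogen path: `C=CC[N:7]=[N+:4]=[N-:6].COC(=O)O[CH:2]=[C:1](C)C>>C=CC[N:7]1[N:4]=[N:6][C@@H:2](OC(=O)OC)[C:1]1(C)C`. There N7-C1 forms and N6-C2 forms.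

Now read the two products side by side. Each holds a ring of five atoms made of N7, N4, N6, C1 and C2. In one ring C1 is bonded to N6, and C2 with its carbonate oxygen is bonded to N7. In the other ring C1 is bonded to N7, so the pair of methyl groups and the allyl chain stand on neighbouring ring atoms.

What would you guess from the structures alone? The forecaster reasoned that the oxygen on C2 would push electron density into the double bond. It reasoned that the filled orbital of the alkene would be largest on C1. It expected the empty orbital of the azide to be concentrated on N6. The forecaster judged that N6 should pair with C1, and that N7 should pair with C2. It pictured the two methyl groups and the allyl chain forced against each other in the second pairing. The forecaster expected that the methyl-bearing carbon at terminal nitrogen path would have the lower barrier, and it guessed a definite size for the gap.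

What follows is electronic energy at ωB97M-V/def2-TZVP on geometries from B3LYP-D3(BJ)/def2-SVP in the gas phase, with each barrier counted from the separated molecules, wherever nothing else is named. On the order of the two paths, the blind forecast that the methyl-bearing carbon at terminal nitrogen path would have the lower barrier holds: the barrier in electronic energy above the separated molecules at ωB97M-V/def2-TZVP//B3LYP-D3(BJ)/def2-SVP in the gas phase on the methyl-bearing carbon at terminal nitrogen path, 18.6 kcal/mol, is lower than that on the methyl-bearing carbon at substituted nitrogen path, 21.7 kcal/mol. The blind forecast of 4.0 kcal/mol for the gap by which the methyl-bearing carbon at terminal nitrogen path would lie below the other, both barriers taken in electronic energy above the separated molecules at ωB97M-V/def2-TZVP//B3LYP-D3(BJ)/def2-SVP in the gas phase, came out 0.9 kcal/mol too large, which counts as a hit.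

Now walk each path to its transition state. Bond orders are Wiberg bond orders in the IAO basis, at B3LYP-D3(BJ)/def2-SVP. How far have the forming bonds come there? In the calculation, N7-C2 stands at 30% of its change in bond order at the transition state of the methyl-bearing carbon at terminal nitrogen path, and N6-C1 stands at 38% of its change in bond order. Turn to the second pairing, where the two carbons trade places. N7-C1 stands at 32% of its change in bond order at the transition state of the methyl-bearing carbon at substituted nitrogen path, and N6-C2 stands at 37% of its change in bond order. Where on the way from reactants to product do these saddle points stand? The transition state is early in both paths. Do the two differ in how far their bonds have come? The two paths are about the same in the mean share of their change in bond order that the two forming bonds have made and the synchronicity, all at the transition state.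

Where does all this leave the two paths? The methyl-bearing carbon at terminal nitrogen path is favoured over the methyl-bearing carbon at substituted nitrogen path, of the paths computed, and the barrier in electronic energy above the separated molecules at ωB97M-V/def2-TZVP//B3LYP-D3(BJ)/def2-SVP in the gas phase of the methyl-bearing carbon at substituted nitrogen path lies 3.1 kcal/mol above that of the methyl-bearing carbon at terminal nitrogen path. What does the calculation make of the two products, once the ring is closed and the molecules have relaxed? The reaction energy in electronic energy between the separate, relaxed molecules of the two sides at ωB97M-V/def2-TZVP//B3LYP-D3(BJ)/def2-SVP in the gas phase on the methyl-bearing carbon at terminal nitrogen path, -37.8 kcal/mol, is lower than that on the methyl-bearing carbon at substituted nitrogen path, -31.8 kcal/mol. One comparison remains, for you to set beside the gap you have just read. The barrier in electronic energy above the separated molecules at B3LYP-D3(BJ)/def2-SVP in the gas phase on the methyl-bearing carbon at substituted nitrogen path, 14.6 kcal/mol, is higher than that on the methyl-bearing carbon at terminal nitrogen path, 11.0 kcal/mol.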